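`COC(OC)[CH2:7][OH:5].C/[CH:9]=[N:6]/C`

The question is what happens to the barrier of the double hydrogen transfer from an alcohol to an imine when the dimethoxymethyl group on C7 is exchanged for a difluoromethyl group.

The alcohol `COC([CH2:7][OH:5])OC` has a dimethoxymethyl group on its carbinol carbon C7, which also bears the hydroxyl oxygen O5 and the hydrogen H7, while the alcohol `OCC(F)F` has a difluoromethyl group at that same place. The partner in both reactions is the imine `C/[CH:9]=[N:6]/C`, with C9 double-bonded to N6. The reaction as drawn for the dimethoxymethyl member is `COC(OC)[CH2:7][OH:5].C/[CH:9]=[N:6]/C>>COC(OC)[CH:7]=[O:5].C[CH2:9][NH:6]C`. H5 passes from O5 to N6 and H7 passes from C7 to C9 in the same step. H5-N6 and H7-C9 form, H7-C7 and O5-H5 break, C7-O5 rises to a double bond and C9-N6 drops to a single bond. The varied group stands directly on C7, an atom that loses its bond to H7.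

The forecaster reasoned that the shift of H7 from C7 to C9 would be the demanding part of the transition state. The forecaster argued that groups pulling electron density away from C7 should make that shift harder. Two fluorines were expected to pull much more strongly than two methoxy groups. The forecaster also expected the difluoromethyl group to disfavour the forming carbonyl at C7. It thought that the more acidic hydroxyl proton of the difluoromethyl member would ease the transfer from O5 to N6 only as a secondary effect. The forecaster concluded that the dimethoxymethyl member should have the lower barrier, and it guessed a size for the gap.

What follows is electronic energy at ωB97M-V/def2-TZVP on geometries from B3LYP-D3(BJ)/def2-SVP in the gas phase wherever nothing else is named, with each barrier counted from the separated molecules. The blind forecast that the dimethoxymethyl member would have the lower barrier does not hold: the barrier in electronic energy above the separated molecules at ωB97M-V/def2-TZVP//B3LYP-D3(BJ)/def2-SVP in the gas phase for the difluoromethyl member, 28.2 kcal/mol, is lower than that for the dimethoxymethyl member, 29.5 kcal/mol. On the size of the gap, the blind forecast of 2.0 kcal/mol for the gap by which the dimethoxymethyl member would lie below the other, both barriers taken in electronic energy above the separated molecules at ωB97M-V/def2-TZVP//B3LYP-D3(BJ)/def2-SVP in the gas phase, came out 3.3 kcal/mol too large. In the calculation, the barrier in electronic energy above the separated molecules at ωB97M-V/def2-TZVP//B3LYP-D3(BJ)/def2-SVP in the gas phase of the dimethoxymethyl member lies 1.3 kcal/mol above that of the difluoromethyl member.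

Each transition state can now be read bond by bond. Here by bond order is meant the Wiberg bond order in the IAO basis, at B3LYP-D3(BJ)/def2-SVP. The group stands on C7. The bond to ask about next is H7-C7, which shares its hydrogen with H7-C9. At the transition state of the difluoromethyl member, H7-C7 and H7-C9 are about equally far along, and H7-C7 and H7-C9 are about equally far along at the transition state of the dimethoxymethyl member. O5 is bonded to C7, and its bond to H5 is the next one to look at. At the transition state of the difluoromethyl member, H7-C7 is less advanced than O5-H5, and at the transition state of the dimethoxymethyl member, H7-C7 is less advanced than O5-H5. The hydrogen H5 links O5-H5 to H5-N6. At the transition state of the difluoromethyl member, O5-H5 and H5-N6 are about equally far along, and at the transition state of the dimethoxymethyl member, O5-H5 and H5-N6 are about equally far along. The two forming bonds remain to be set against each other. At the transition state of the difluoromethyl member, H5-N6 is further along than H7-C9, and at the transition state of the dimethoxymethyl member, H7-C9 is less advanced than H5-N6.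

Between the members, the two members are about the same in the mean share of their change in bond order that the four forming and breaking bonds have made, the share of its change in bond order that H7-C9 has made, the share of its change in bond order that H5-N6 has made, the share of its change in bond order that H7-C7 has made, the share of its change in bond order that O5-H5 has made and the synchronicity, all at the transition state. As for the place of the saddle point on the path, the transition state is central in both members. On the product side, the reaction energy in electronic energy between the separate, relaxed molecules of the two sides at ωB97M-V/def2-TZVP//B3LYP-D3(BJ)/def2-SVP in the gas phase for the dimethoxymethyl member, 2.4 kcal/mol, is lower than that for the difluoromethyl member, 5.1 kcal/mol. For comparison, the barrier in electronic energy above the separated molecules at B3LYP-D3(BJ)/def2-SVP in the gas phase for the dimethoxymethyl member, 18.9 kcal/mol, is higher than that for the difluoromethyl member, 17.1 kcal/mol.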